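Let us put the step on the board and read it from left to right: `COC[CH2:8][OH:5].Brc1ccc([N:1]=[CH2:4])cc1>>COC[CH:8]=[O:5].Brc1ccc([NH:1][CH3:4])cc1`.

The forecaster pictured C8 handing H8 to C4 and H5 passing from O5 to N1 within one cyclic arrangement. As drawn, from left to right, this step is an uncatalysed transfer of two hydrogens from an alcohol to an imine. Partner A is `COC[CH2:8][OH:5]`, which bears C8, O5, H8 and H5, and partner B is `[CH2:4]=[N:1]c1ccc(Br)cc1`, which bears N1 and C4.

Let us go through the drawing slowly. In partner A, C8 carries O5, H8 and a methoxymethyl group, and O5 carries H5. In partner B, N1 is doubly bonded to C4 and carries a para-bromophenyl ring. Across the arrow, H8-C8 and O5-H5 break, while H8-C4 and H5-N1 form. C8-O5 rises to a double bond and C4-N1 drops to a single bond.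

The forecaster reasoned that the para-bromophenyl group would lower the basicity of N1. It inferred that the transfer of H5 should lag behind the transfer of H8. It concluded that O5-H5 should be only moderately stretched at the transition state. The forecaster thought the bonds made and lost should balance to a step close to thermoneutral. Such a symmetric exchange should place the transition state about midway between the two ends, with H8 roughly equidistant between C8 and C4. The forecaster judged that the climb should be hard with neither a catalyst to polarize the imine nor a metal to hold the alcohol. It reasoned that bringing two molecules together would add a cost in entropy on top.

Now we turn to the calculation. The level is PBE0-D3(BJ)/def2-SVP//B3LYP-D3(BJ)/def2-SVP in the gas phase, the energies are given in free energy (low modes after Grimme, 1 M) and a barrier is counted from the separated molecules, unless something else is named. How high is the climb?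

Level after level on the same structures (the saddle point and the minima on both sides, from B3LYP-D3(BJ)/def2-SVP), the barrier in free energy (low modes after Grimme, 1 M) above the separated molecules in the gas phase reads 26.7 kcal/mol at B3LYP-D3(BJ)/def2-SVP, 35.2 kcal/mol at B3LYP/6-31G(d), 35.6 kcal/mol at M06-2X/6-31G(d), 29.8 kcal/mol at PBE0-D3(BJ)/def2-TZVP and 25.0 kcal/mol at PBE0-D3(BJ)/def2-SVP. The blind forecast of 39.0 kcal/mol for the barrier in free energy (low modes after Grimme, 1 M) above the separated molecules at PBE0-D3(BJ)/def2-SVP//B3LYP-D3(BJ)/def2-SVP in the gas phase proved 14.0 kcal/mol too high. Across the arrow we have a -11.7 kcal/mol reaction energy in free energy (low modes after Grimme, 1 M) between the separate, relaxed molecules of the two sides at PBE0-D3(BJ)/def2-SVP//B3LYP-D3(BJ)/def2-SVP in the gas phase. At this level the step runs further downhill than the nearly thermoneutral one that the forecaster expected.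

Next we split the transition state into its two partners and ask what each one pays to reach that shape. The electronic distortion energy of partner A at B3LYP-D3(BJ)/def2-SVP in the gas phase, 55.9 kcal/mol, is larger than that of partner B, 6.9 kcal/mol. Beside those two figures stands an electronic interaction energy of -45.3 kcal/mol between the two distorted partners at the transition state at B3LYP-D3(BJ)/def2-SVP in the gas phase. Which frontier pairing do the two partners offer? The gap from the HOMO of partner B to the LUMO of partner A at B3LYP-D3(BJ)/def2-SVP, 7.6 eV, is larger than the gap from the HOMO of partner A to the LUMO of partner B at B3LYP-D3(BJ)/def2-SVP, 5.6 eV.

On to the geometry. The path has a single stage. We stand at the transition state now and take the moving bonds in turn.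

On the side of C8 we set an H8-C8 distance of 1.11 Å at the reactant end of the path beside an H8-C8 distance of 1.27 Å at the transition state. For H8 on C4 we compare an H8-C4 distance of 1.11 Å at the product end of the path with an H8-C4 distance of 1.51 Å at the transition state. The forecast of 1.40 Å for H8-C4 proved 0.11 Å too short.

Over at the hydroxyl group we look at an O5-H5 distance of 0.98 Å at the reactant end of the path and an O5-H5 distance of 1.31 Å at the transition state. The forecast of 1.12 Å for O5-H5 proved 0.19 Å too short. The nitrogen end of that transfer shows an H5-N1 distance of 1.18 Å and an H5-N1 distance of 1.01 Å at the product end of the path.

Lengths take us only so far, and we want bond orders and charges as well. By bond order is meant the Wiberg bond order in the IAO basis, by charge the IAO charge, at B3LYP-D3(BJ)/def2-SVP. The atom H8 has a charge of 0.10 e on H8 at the reactant end of the path and a charge of 0.09 e on H8 at the transition state. The atom H5 has a charge of 0.32 e on H5 at the reactant end of the path and a charge of 0.28 e on H5 at the transition state. Taking each partner whole, we find a net charge of 0.02 e on partner A at the transition state and a net charge of -0.02 e on partner B at the transition state.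

Now the two transfers in bond order. The bond order of O5-H5 at the transition state, 0.34, is smaller than that of H8-C8, 0.58. The bond order of H5-N1 at the transition state, 0.55, is larger than that of H8-C4, 0.34. The heavy atoms of the two reacting groups show a C8-O5 bond order of 1.27 at the transition state and a C4-N1 bond order of 1.42.

How far has each bond come on its way from one end of the path to the other? H8-C8 stands at 38% of its change in bond order, and H8-C4 stands at 36% of its change in bond order. O5-H5 stands at 57% of its change in bond order, and H5-N1 stands at 57% of its change in bond order. The forecast that the transfer of H5 would lag behind that of H8 does not hold: H5 is further along. The four forming and breaking bonds have made 47% of their change in bond order on average. The blind forecast that the transition state would be central holds: the saddle point is central. For steps of this kind the more reliable ωB97M-V/def2-TZVP puts the barrier about 7 kcal/mol higher than PBE0-D3(BJ)/def2-TZVP does.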